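Both reactions start from a diazo compound and the same alkyne, `C[C:5]#[C:9]c1ccoc1`, which carries a methyl group on C5 and a furan ring on C9. One diazo partner is `[N-:8]=[N+:1]=[CH:2]c1ccccc1`, with a phenyl group on the diazo carbon C2. The other is `CN(C)C(=O)[CH:2]=[N+:1]=[N-:8]`, with a dimethylcarbamoyl group on C2. As drawn, the two reactions are `c1ccc([CH:2]=[N+:1]=[N-:8])cc1.C[C:5]#[C:9]c1ccoc1>>C[C:5]1=[C:9](c2ccoc2)[C@H:2](c2ccccc2)[N:1]=[N:8]1` and `CN(C)C(=O)[CH:2]=[N+:1]=[N-:8].C[C:5]#[C:9]c1ccoc1>>CN(C)C(=O)[C@@H:2]1[N:1]=[N:8][C:5](C)=[C:9]1c1ccoc1`. In each, C2-C9 forms and N8-C5 forms, and the product holds a five-membered ring. The one change therefore sits directly on a reacting atom, C2, which gains a bond.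

The forecaster reasoned that the carbonyl of the dimethylcarbamoyl group would pull electron density out of the dipole and stabilise the reactant. It reasoned that this would lower the reactant's highest occupied orbital. The forecaster thought the dipole would donate into the alkyne, and it argued that an acceptor on the dipole would weaken that interaction. The forecaster judged the phenyl group a weak acceptor and its diazo compound a poorly stabilised and reactive dipole. The forecaster expected the phenyl member to have the lower barrier, and it guessed a size for the gap.

Unless the sentence names something else, read every energy as electronic energy at ωB97M-V/def2-TZVP on geometries from B3LYP-D3(BJ)/def2-SVP in the gas phase and every barrier as measured from the separated molecules. Now the barriers. The blind forecast that the phenyl member would have the lower barrier holds: the barrier in electronic energy above the separated molecules at ωB97M-V/def2-TZVP//B3LYP-D3(BJ)/def2-SVP in the gas phase for the dimethylcarbamoyl member, 21.0 kcal/mol, is higher than that for the phenyl member, 17.5 kcal/mol. In the calculation, the barrier in electronic energy above the separated molecules at ωB97M-V/def2-TZVP//B3LYP-D3(BJ)/def2-SVP in the gas phase of the dimethylcarbamoyl member lies 3.5 kcal/mol above that of the phenyl member. The blind forecast of 5.0 kcal/mol for the gap by which the phenyl member would lie below the other, both barriers taken in electronic energy above the separated molecules at ωB97M-V/def2-TZVP//B3LYP-D3(BJ)/def2-SVP in the gas phase, came out 1.5 kcal/mol too large, which counts as a hit.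

What do the two transition states look like? In each, the reacting atoms form a ring of five atoms. In the dimethylcarbamoyl member, the carbonyl group on C2 is s-trans. By bond order is meant the Wiberg bond order in the IAO basis, by charge the IAO charge, at B3LYP-D3(BJ)/def2-SVP.

The atom that carries the change is the place to begin. At C2, the charge on C2 at the transition state of the phenyl member, -0.12 e, is more positive than that at the transition state of the dimethylcarbamoyl member, -0.19 e. At C5, the alkyne carbon that meets N8, the phenyl member shows a charge of -0.04 e on C5 at the transition state of the phenyl member and the dimethylcarbamoyl member shows a charge of -0.06 e on C5 at the transition state of the dimethylcarbamoyl member. Turning to C2-C9 and N8-C5, the two members are about the same in the mean share of their change in bond order that the two forming bonds have made, the charge on N8 and the charge on C9, all at the transition state. How evenly do the two forming bonds change? The synchronicity at the transition state of the dimethylcarbamoyl member, 0.90, is smaller than that at the transition state of the phenyl member, 1.00. As for the position on the path, the transition state is early in both members.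

Where does each step end? The reaction energy in electronic energy between the separate, relaxed molecules of the two sides at ωB97M-V/def2-TZVP//B3LYP-D3(BJ)/def2-SVP in the gas phase for the dimethylcarbamoyl member, -51.7 kcal/mol, is higher than that for the phenyl member, -53.8 kcal/mol. One further pair of barriers closes the account: the barrier in electronic energy above the separated molecules at B3LYP-D3(BJ)/def2-SVP in the gas phase for the dimethylcarbamoyl member, 15.6 kcal/mol, is higher than that for the phenyl member, 14.2 kcal/mol.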